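`Fc1ccc([C:4]#[N+:7][CH2-:2])cc1.COC(=O)OC[C:5]#[CH:6]>>COC(=O)OC[C:5]1=[CH:6][CH2:2][N:7]=[C:4]1c1ccc(F)cc1`

`Fc1ccc([C:4]#[N+:7][CH2-:2])cc1.c1cc(C[C:5]#[CH:6])co1>>Fc1ccc([C:4]2=[N:7][CH2:2][CH:6]=[C:5]2Cc2ccoc2)cc1`

The pair shown is made of two reactions of a single class: from left to right as drawn, a 1,3-dipolar cycloaddition of a nitrile ylide to an alkyne each time.

The one change between the two drawings is the group carried by the methylene carbon of the alkyne: the methoxycarbonyloxy member has a methoxycarbonyloxy group there, bound through oxygen, and the 3-furyl member has a furan ring, bound through a ring carbon. The left-hand side of each reaction holds two molecules. One is the nitrile ylide: C4 bears a fluorophenyl ring and is triple-bonded to N7, which carries a positive charge, and N7 is bound to C2, a methylene end with a negative charge. The other is the terminal alkyne, with its triple bond between C5 and C6. The right-hand side of each reaction is a single neutral molecule built on a five-membered ring with one nitrogen in it. Going round that ring, the atoms are C4, C5, C6, C2 and N7. Two bonds form, C4-C5 and C2-C6. Each triple bond gives up one of its bonds: C5-C6 is drawn double on the right-hand side, and the carbon-nitrogen triple bond of the ylide is a ring double bond there. The formal charges on N7 and C2 are gone. One methylene carbon separates the changed group from C5, on the left-hand side and on the right-hand side alike.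

Right-hand side less left-hand side, taken between the separate, relaxed molecules of the two sides: that is either member's reaction energy; structures are not part of the comparison: reactants and products are the gas-phase ones in both media; which member has the lower, that is the more negative, reaction energy is said only for differences above 1.0 kcal/mol; neither the kind of energy nor the level changes: each number is an electronic reaction energy at B3LYP-D3(BJ)/def2-SVP.

In the gas phase the methoxycarbonyloxy member shows a reaction energy of -95.0 kcal/mol, the 3-furyl member one of -92.2 kcal/mol; the methoxycarbonyloxy member's reaction energy is the lower of the two, by 2.8 kcal/mol.

The reaction energies in a conductor-like polarizable continuum model of toluene are -94.3 kcal/mol (the methoxycarbonyloxy member) and -91.6 kcal/mol (the 3-furyl member): the methoxycarbonyloxy member is lower in reaction energy by 2.7 kcal/mol.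

The difference, the 3-furyl member's reaction energy less the methoxycarbonyloxy member's, is what a formal exchange would cost or give: the 3-furyl member's reaction forwards together with the methoxycarbonyloxy member's backwards.

From the gas phase to the conductor-like model of toluene, +0.7 kcal/mol is the shift of the methoxycarbonyloxy member's reaction energy and +0.6 kcal/mol that of the 3-furyl member's; the difference between the two changes by 0.1 kcal/mol, from +2.8 kcal/mol to +2.7 kcal/mol.

From 187 reactions of this class 175 pairs were formed and counted: a reaction energy shifts by 0.6 kcal/mol in the median, a difference by 0.2 kcal/mol (sizes only); eight in ten differences change by 0.3 kcal/mol at most; 99 pairs can be ranked in the gas phase, and in the conductor-like model of toluene the ranking is unchanged in 93, reversed in none and lost, as too close, in 6; this pair was itself counted.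

Given a further pair from this class, take the difference in the conductor-like model of toluene to be its value in the gas phase: within 0.3 kcal/mol of that value eight times out of ten; of the 99 ranked pairs the ranking survives in 93; single reaction energies are shifted at least twice as much, 0.6 kcal/mol against 0.2 kcal/mol in the median; the 0.3 kcal/mol reflects how the differences scatter, not how accurate the continuum model is.

Carried over unchanged, this pair's difference would be off by 0.1 kcal/mol, within the 0.3 kcal/mol allowed; and the methoxycarbonyloxy member keeps the lower reaction energy from the gas phase to the conductor-like model of toluene.

How often such an estimate holds was counted on some computed cases of the class; for further cases it may hold less often.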